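How high is the barrier of this step, and what happens to that number when the level of theory changes?

Start with the bonds, and read them off the drawing: `COC(=O)C[C:7]#[N+:4][S-:5].CO[CH:3]=[CH2:6]>>COC(=O)C[C:7]1=[N:4][S:5][C@@H:3](OC)[CH2:6]1`. Two bonds have to form, C7-C6 and S5-C3. Both join the two molecules: C7 and S5 are the ends of the chain C7, N4, S5, while C6 and C3 are the two carbons of the double bond. No bond is lost outright. C6-C3 drops to a single bond, and C7-N4, drawn triple on the left, is drawn double on the right. N4 carries the plus charge and S5 the minus charge on the left; on the right both charges are gone. The methoxy group stays on C3, the methylene carrying the ester group stays on C7, and the product ring holds five atoms: C7, N4, S5, C3 and C6.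

As drawn, from left to right, this step is a 1,3-dipolar cycloaddition of a nitrile sulfide to an alkene.

The saddle point and the minima on both sides were optimised at B3LYP-D3(BJ)/def2-SVP, and each other level in this answer is a single point on those same geometries. That leaves three questions open. How high does the saddle point stand at the level of the geometry? What do the other levels make of the very same structures? How far does each of them stand from the first number?

Unless something else is named, an energy here is an electronic energy at B3LYP-D3(BJ)/def2-SVP in the gas phase, and a barrier is counted from the separated molecules. The climb to the saddle point comes to a 2.1 kcal/mol barrier in electronic energy above the separated molecules at B3LYP-D3(BJ)/def2-SVP in the gas phase. Keep the functional and swap the basis set, and on the same geometries the calculation gives a 2.2 kcal/mol barrier in electronic energy above the separated molecules at B3LYP-D3(BJ)/6-31G(d)//B3LYP-D3(BJ)/def2-SVP in the gas phase. Now change both functional and basis set: on those geometries the climb comes to a 4.3 kcal/mol barrier in electronic energy above the separated molecules at PBE0-D3(BJ)/def2-TZVP//B3LYP-D3(BJ)/def2-SVP in the gas phase. With a further functional on that basis set, again on those geometries, the climb comes out as an 8.8 kcal/mol barrier in electronic energy above the separated molecules at ωB97X-D/def2-TZVP//B3LYP-D3(BJ)/def2-SVP in the gas phase.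

The reaction energy, from the reactants to the ring, is a separate question, and it belongs to the minima on both sides. The whole step comes out at a -45.9 kcal/mol reaction energy in electronic energy between the separate, relaxed molecules of the two sides at B3LYP-D3(BJ)/def2-SVP in the gas phase. On the same geometries, the swapped basis set gives a -47.4 kcal/mol reaction energy in electronic energy between the separate, relaxed molecules of the two sides at B3LYP-D3(BJ)/6-31G(d)//B3LYP-D3(BJ)/def2-SVP in the gas phase. The next two levels, on those geometries, give a -53.4 kcal/mol reaction energy in electronic energy between the separate, relaxed molecules of the two sides at PBE0-D3(BJ)/def2-TZVP//B3LYP-D3(BJ)/def2-SVP in the gas phase and a -49.5 kcal/mol reaction energy in electronic energy between the separate, relaxed molecules of the two sides at ωB97X-D/def2-TZVP//B3LYP-D3(BJ)/def2-SVP in the gas phase.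

Last, take the barriers one at a time against the level of the geometry, in the same order. For the swapped basis set, going from B3LYP-D3(BJ)/def2-SVP to B3LYP-D3(BJ)/6-31G(d)//B3LYP-D3(BJ)/def2-SVP, in electronic energy in the gas phase, moves the barrier, counted from the separated molecules, by 0.1 kcal/mol, which counts as about the same. For the next level, going from B3LYP-D3(BJ)/def2-SVP to PBE0-D3(BJ)/def2-TZVP//B3LYP-D3(BJ)/def2-SVP, in electronic energy in the gas phase, raises the barrier, counted from the separated molecules, by 2.2 kcal/mol. And for the third level, going from B3LYP-D3(BJ)/def2-SVP to ωB97X-D/def2-TZVP//B3LYP-D3(BJ)/def2-SVP, in electronic energy in the gas phase, raises the barrier, counted from the separated molecules, by 6.8 kcal/mol.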